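`O=[C:1]1[CH2:4][C@H:2](c2ccc(Br)cc2)[O:5]1>>O=[C:1]=[O:5].Brc1ccc([CH:2]=[CH2:4])cc1`

`CC(=O)c1ccc([C@H:2]2[CH2:4][C:1](=O)[O:5]2)cc1>>CC(=O)c1ccc([CH:2]=[CH2:4])cc1.O=[C:1]=[O:5]`

Read from left to right, both reactions drawn here are of one class: each is a loss of carbon dioxide from a beta-lactone ([2+2] cycloreversion to an alkene).

Both the 4-bromophenyl member and the 4-acetylphenyl member start from the same core: a four-membered ring of three carbons and one oxygen, with a carbonyl oxygen on one of the ring carbons. Going round the ring, C1 is the carbonyl carbon, C4 a methylene, C2 a carbon with one hydrogen and an aryl group, and O5 the ring oxygen, which closes back onto C1. In both reactions C4-C1 breaks and C2-O5 breaks. Of the two ring bonds that remain, C4-C2 rises to a double bond and O5-C1 rises to a double bond. The one group changed between the members is the aryl group on C2, a reacting atom that loses its bond to O5. That group is a phenyl ring in both members. The 4-bromophenyl member has a bromine atom on its para carbon, and the 4-acetylphenyl member has an acetyl group there, further off from the reacting atoms. The products are carbon dioxide, built from C1, O5 and the carbonyl oxygen, and a styrene whose vinyl group is C2 and C4, with the bromine or the acetyl group still on the para carbon.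

No lower barrier is named where the two lie within 1.0 kcal/mol; all barriers here are electronic energies from one level, B3LYP-D3(BJ)/def2-SVP; no structure is optimised anew in the solvent model: the geometries are the gas-phase ones; a barrier means, for both members, the height above the reactant at its lowest located minimum.

For the 4-bromophenyl member the barrier in the gas phase is 32.0 kcal/mol, for the 4-acetylphenyl member it is 33.3 kcal/mol; the 4-bromophenyl member's is the lower by 1.3 kcal/mol.

The barriers in a conductor-like polarizable continuum model of acetonitrile are 26.2 kcal/mol for the 4-bromophenyl member and 28.1 kcal/mol for the 4-acetylphenyl member: the two lie 1.9 kcal/mol apart, and the 4-bromophenyl member has the lower barrier.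

The 4-bromophenyl member's barrier moves by -5.8 kcal/mol from the gas phase to the conductor-like model of acetonitrile, the 4-acetylphenyl member's by -5.2 kcal/mol; the gap between the two, counted as the 4-acetylphenyl member's barrier less the 4-bromophenyl member's, changes from +1.3 kcal/mol to +1.9 kcal/mol, by 0.6 kcal/mol.

Among 196 counted pairs that 106 reactions of the class form, a gap moves by 1.4 kcal/mol in the median where a barrier moves by 4.3 kcal/mol (sizes alone), and by 3.1 kcal/mol or less in eight pairs of ten; of the 151 pairs whose gap is called in the gas phase, the order is kept in the conductor-like model of acetonitrile by 140, turned round by none and too close to call for 11; the count holds this pair too.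

Turning to a further pair of the class, what the gap is in the gas phase serves as the estimate in the conductor-like model of acetonitrile, and 3.1 kcal/mol is what eight of ten keep within; against a gap's 1.4 kcal/mol, a barrier's own median move is 4.3 kcal/mol: twice as much or more; none of these numbers says how accurate the continuum model is.

The gap of this pair moves by 0.6 kcal/mol, which lies within the 3.1 kcal/mol of eight in ten; and the order stands: the lower barrier is the 4-bromophenyl member's in the gas phase and in the conductor-like model of acetonitrile.

How often such an estimate holds was counted on some computed cases of the class; for further cases it may hold less often.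

On the same geometries the more reliable ωB97M-V/def2-TZVP gives gas-phase barriers of 39.2 kcal/mol for the 4-bromophenyl member and 40.3 kcal/mol for the 4-acetylphenyl member.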